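`CCC(=O)[C:6]1=[CH:5][CH:4]=[CH:3][C@H:2]1[SiH3:1]>>CCC(=O)[C:6]1([SiH3:1])[CH:5]=[CH:4][CH:3]=[CH:2]1`

`CO[C:6]1=[CH:5][CH:4]=[CH:3][C@@H:2]1[SiH3:1]>>CO[C:6]1([SiH3:1])[CH:5]=[CH:4][CH:3]=[CH:2]1`

One class holds both reactions shown: taken from left to right as drawn, either one is a [1,5]-sigmatropic shift of a silyl group around a cyclopentadiene ring.

One group is all that separates the two: on C6 the propanoyl member carries a propanoyl group, joined through its carbonyl carbon, and the methoxy member carries a methoxy group, joined through its oxygen. On the left-hand side of both reactions stands a ring of five carbons, C2 to C6, in which C2 holds a hydrogen and the silyl group, attached through Si1. On the right-hand side stands an isomer with the same ring, and there the silyl group sits on C6. Bond by bond, the right-hand side has Si1-C6, which the left-hand side lacks, and Si1-C2 is gone. Within the ring, C6-C5 and C4-C3 are double on the left-hand side and single on the right-hand side, while C2-C3 and C5-C4 are single on the left-hand side and double on the right-hand side. The varied group stands directly on an atom whose bonds change. On the left-hand side that atom is a double-bonded ring carbon next to C2, the carbon bearing silicon. On the right-hand side it is the carbon bearing silicon, with the varied group and Si1 on one atom.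

Structures are not part of the comparison: reactants and products are those optimised at B3LYP-D3(BJ)/def2-SVP for both levels; for both members the reaction energy is taken between the reactant and the product, each at its lowest located minimum, right-hand side less left-hand side; lower means more negative or less positive, and a lower member is named only where the two differ by more than 1.0 kcal/mol; the reaction energies compared are electronic ones, for the gas phase.

The propanoyl member's reaction energy at B3LYP/def2-SVP amounts to 7.6 kcal/mol, the methoxy member's to 15.9 kcal/mol, so that the propanoyl member lies 8.3 kcal/mol lower.

At B3LYP-D3(BJ)/def2-SVP the propanoyl member shows a reaction energy of 6.5 kcal/mol, the methoxy member one of 14.8 kcal/mol: the propanoyl member is lower in reaction energy by 8.3 kcal/mol.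

The difference, the methoxy member's reaction energy less the propanoyl member's, is what a formal exchange would cost or give: the methoxy member's reaction forwards together with the propanoyl member's backwards.

As the level changes, the propanoyl member's reaction energy shifts by -1.1 kcal/mol, the methoxy member's by -1.1 kcal/mol: the difference stays at +8.3 kcal/mol, the same to the tenth.

In this class, where 132 pairs of 107 reactions are counted, the median sizes are 1.1 kcal/mol for the shift of a reaction energy and 0.5 kcal/mol for the change of a difference; in eight pairs out of ten the change stays at 0.9 kcal/mol or less; of 94 pairs with a lower member at B3LYP/def2-SVP, that member is still the lower at B3LYP-D3(BJ)/def2-SVP in 90, the other one in none, and the call is too close in 4; this pair is part of that count.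

Looking ahead to the next pair of this class, the difference at B3LYP/def2-SVP serves as the estimate at B3LYP-D3(BJ)/def2-SVP, to within 0.9 kcal/mol eight times out of ten; the lower member stays the lower in 90 of 94 pairs that can be ranked; one reaction energy alone shifts by 1.1 kcal/mol in the median, at least double the 0.5 kcal/mol of a difference; the 0.9 kcal/mol reflects how the differences scatter, not how accurate either level is.

The rule holds exactly here: the difference is the same to the tenth at both settings; the ranking is the same both times: the propanoyl member lies lower at B3LYP/def2-SVP and at B3LYP-D3(BJ)/def2-SVP.

How often such an estimate holds was counted on some computed cases of the class; for further cases it may hold less often.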